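`C[C@H:2]1[CH:9]=[C:6](c2ccccc2)[CH2:4][O:3][C:7]1=O`

Study notes, a ring ester losing carbon dioxide. Start with what sits where. C2 carries the methyl group and one hydrogen, and it is bonded to the carbonyl carbon C7 on one side and to C9 on the other. C9 is double-bonded to C6, and C6 carries the phenyl group. C4 is a plain methylene attached to C6, and its other bond goes to the ring oxygen O3. O3 closes back onto C7, which also holds the carbonyl oxygen. The drawn ring has six members, with one carbon-carbon double bond and the ester group built into it.

The step as drawn: `C[C@H:2]1[CH:9]=[C:6](c2ccccc2)[CH2:4][O:3][C:7]1=O>>C/[CH:2]=[CH:9]\[C:6](c1ccccc1)=[CH2:4].O=[C:7]=[O:3]`.

The step drawn here, read from left to right, is a retro-hetero-Diels-Alder loss of carbon dioxide from a 3,6-dihydro-2-pyranone to a diene.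

Reading the two sides against each other, C2-C7 breaks and C4-O3 breaks. C2-C9 rises to a double bond and C6-C4 rises to a double bond, while C9-C6 drops to a single bond. O3-C7 rises to a double bond, so C7 leaves with both its oxygens as carbon dioxide. The phenyl group stays on C6 and the methyl group stays on C2. The four carbons C2, C9, C6 and C4 end up as a chain with two conjugated double bonds, so the stereocentre at C2 is gone in the drawn product.

What would one expect from the structures alone? The forecaster reasoned that the electrons should shift around the ring in one cyclic motion. It concluded that no intermediate should lie on the way and that the path would run in one stage. The two breaking bonds were not expected to be equal. The forecaster reasoned that charge or radical character at C4 would spread into the system around the phenyl-bearing C6. The forecaster argued that C2-C7 would have no such help at the carbonyl carbon. It thought that the oxygen lone pairs and the forming carbon dioxide should assist the cleavage of C4-O3. The forecaster expected C4-O3 to run ahead of C2-C7 along the path. The forecaster thought that the conjugated diene and the carbon dioxide would pay back only once both bonds were largely gone. It concluded that the transition state should be late. The forecaster reasoned that the phenyl group and the methyl on C2 should lower the barrier only modestly.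

Now to the calculation. Barriers are counted from the minimum at the reactant end of the path; unless something else is named they are given in electronic energy, in the gas phase, at B3LYP-D3(BJ)/def2-SVP. By bond order is meant the Wiberg bond order in the IAO basis, by charge the IAO charge.

First the shape of the path. The blind forecast that the path would run in one stage holds: the path has a single stage.

Where does the transition state lie? The transition state lies at 52% of the stretch of the path in which the bonds change. The two breaking bonds are the thing to look at there: 52% into the stretch of the path in which the bonds change, the electronic energy at B3LYP-D3(BJ)/def2-SVP in the gas phase stands at 45.7 kcal/mol above the minimum at the reactant end of the path; C2-C7 is 1.81 Å long (bond order 0.57), C4-O3 is 2.16 Å long (0.29). The blind forecast that the transition state would be late does not hold: judged by how far the bond changes have come, the transition state is central.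

How high is that climb? It comes out as a 45.7 kcal/mol barrier in electronic energy above the minimum at the reactant end of the path at B3LYP-D3(BJ)/def2-SVP in the gas phase. A second level of theory gives a 51.6 kcal/mol barrier in electronic energy above the minimum at the reactant end of the path at ωB97M-V/def2-TZVP//B3LYP-D3(BJ)/def2-SVP in the gas phase. A word on the height: the blind forecast of 38.0 kcal/mol for the barrier in electronic energy above the minimum at the reactant end of the path at B3LYP-D3(BJ)/def2-SVP in the gas phase lies 7.7 kcal/mol under the calculated value.

Do the two breaking bonds change together or one after the other? C4-O3 is half changed at 41% of the stretch of the path in which the bonds change, and C2-C7 is half changed at 59% of that stretch. Turning to their sequence, the blind forecast that C4-O3 would change before C2-C7 along the path holds: along the path C2-C7 lags behind C4-O3.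

The same two bonds once more, on the other side of the transition state: 97% into the stretch of the path in which the bonds change, the electronic energy at B3LYP-D3(BJ)/def2-SVP in the gas phase stands at 22.5 kcal/mol above the minimum at the reactant end of the path; C2-C7 is 2.35 Å long (bond order 0.09), C4-O3 is 2.44 Å long (0.03). At 97% of that stretch the path is not yet at its end: the energy there lies 24.0 kcal/mol above the minimum at the product end of the path. Over the whole step the calculation gives a reaction energy in electronic energy between the minima at the two ends of the path at B3LYP-D3(BJ)/def2-SVP in the gas phase that comes to -1.5 kcal/mol.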